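A: Start from the lactone as drawn, `CC(C)(C)OC(=O)[C@@:8]1(C)[CH2:7][C:2](=O)[O:6]1`. The four-membered ring holds O6, C2, C7 and C8. C8 is quaternary and bears a methyl group and the tert-butyl ester group. C7 is a methylene. C2 is the ring carbonyl carbon.

B: And what has to happen to the ring?

A: C7-C2 breaks and C8-O6 breaks. What remains of the ring is split in two parts, the alkene `[CH2:7]=[C:8](C)C(=O)OC(C)(C)C` and `O=[C:2]=[O:6]`. In the drawn products C7-C8 rises to a double bond, and O6-C2 rises to a double bond as well.

B: What would one say about the cost, from the structures alone?

A: The forecaster pictured an uneven fragmentation in which positive character would develop at C8. It reasoned that the methyl group would help that character, while the ester group was thought to pull density away, so that the two should partly cancel. The forecaster thought that the ester carbonyl could line up with the new double bond as C8 flattens. The main cost was expected to be the stretching of two ring bonds with the new bonding still missing, so the forecaster expected a high climb.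

B: And the energy of the whole reaction?

A: The forecaster reasoned that opening the small ring, releasing carbon dioxide and gaining a conjugated ester should make the products the lower side. It thought that trading two single bonds for two new pi bonds would keep the release moderate.

B: Then the convention, before any value.

A: For what comes next, barriers are counted from the reactant at its lowest located minimum; unless something else is named they are given in electronic energy, in the gas phase, at ωB97M-V/def2-TZVP//B3LYP-D3(BJ)/def2-SVP. For the saddle point with the ester carbonyl s-trans to the forming C7-C8 double bond, the result is a 41.0 kcal/mol barrier in electronic energy above the reactant at its lowest located minimum at ωB97M-V/def2-TZVP//B3LYP-D3(BJ)/def2-SVP in the gas phase.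

B: How does that sit with the blind estimate?

A: On the climb, the blind forecast of 42.0 kcal/mol for the barrier in electronic energy above the reactant at its lowest located minimum at ωB97M-V/def2-TZVP//B3LYP-D3(BJ)/def2-SVP in the gas phase lies 1.0 kcal/mol over the calculated value and counts as a hit.

B: The balance of the two sides?

A: The blind forecast of -14.0 kcal/mol for the reaction energy in electronic energy between the separate, relaxed molecules of the two sides at ωB97M-V/def2-TZVP//B3LYP-D3(BJ)/def2-SVP in the gas phase lies 4.5 kcal/mol under the calculated value.

B: Same geometries, other levels?

A: Side by side: on the geometries optimised at B3LYP-D3(BJ)/def2-SVP, the saddle point's and those of the minima on both sides, the barrier in electronic energy above the reactant at its lowest located minimum in the gas phase comes to 34.4 kcal/mol at B3LYP-D3(BJ)/def2-SVP, 35.6 kcal/mol at B3LYP/6-31G(d), 37.8 kcal/mol at PBE0-D3(BJ)/def2-TZVP, 39.5 kcal/mol at ωB97X-D/6-311+G(d,p) and 41.0 kcal/mol at ωB97M-V/def2-TZVP. Taken one at a time, going from B3LYP-D3(BJ)/def2-SVP to B3LYP/6-31G(d)//B3LYP-D3(BJ)/def2-SVP, in electronic energy in the gas phase, raises the barrier, counted from the reactant at its lowest located minimum, by 1.2 kcal/mol. Next, going from B3LYP-D3(BJ)/def2-SVP to PBE0-D3(BJ)/def2-TZVP//B3LYP-D3(BJ)/def2-SVP, in electronic energy in the gas phase, raises the barrier, counted from the reactant at its lowest located minimum, by 3.4 kcal/mol. Finally, going from B3LYP-D3(BJ)/def2-SVP to ωB97X-D/6-311+G(d,p)//B3LYP-D3(BJ)/def2-SVP, in electronic energy in the gas phase, raises the barrier, counted from the reactant at its lowest located minimum, by 5.1 kcal/mol.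

B: And a medium around the molecule?

A: For acetonitrile, going from the gas phase to a conductor-like polarizable continuum model of acetonitrile at B3LYP-D3(BJ)/def2-SVP, in electronic energy, lowers the barrier, counted from the reactant at its lowest located minimum, by 1.7 kcal/mol, and going from the gas phase to the SMD (solvation model based on density) continuum model of acetonitrile at B3LYP-D3(BJ)/def2-SVP, in electronic energy, lowers the barrier, counted from the reactant at its lowest located minimum, by 1.6 kcal/mol. For toluene, going from the gas phase to a conductor-like polarizable continuum model of toluene at B3LYP-D3(BJ)/def2-SVP, in electronic energy, moves the barrier, counted from the reactant at its lowest located minimum, by 0.8 kcal/mol, which counts as about the same, and going from the gas phase to the SMD (solvation model based on density) continuum model of toluene at B3LYP-D3(BJ)/def2-SVP, in electronic energy, moves the barrier, counted from the reactant at its lowest located minimum, by 0.7 kcal/mol, which counts as about the same.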